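The reactant `[CH3:2][C:10](=O)[O:5][CH:4]([OH:1])[OH:7]` carries its reacting atoms in a short chain. C4 bears the hydrogen H4, the two hydroxyl oxygens O1 and O7, and the ester oxygen O5. O5 is bonded to the carbonyl carbon C10, and C10 in turn bears the methyl carbon C2. The labelled form is `O=[C:10]([O:5][CH:4]([OH:1])[OH:7])[CH3:2]`. Three fragments come out of it: `[CH4:2]`, `O=[C:10]=[O:5]` and the species `[H]/[O+:1]=[C-:4]\[OH:7]`, in which C4 keeps only its two oxygen neighbours. Read off the drawings, C2-H4 forms, while C4-H4, C2-C10 and C4-O5 break, and C10-O5 and C4-O1 rise to double bonds. Five of the named atoms make up the ring of the transition state, and a bond that changes lies outside that ring.

From the structures alone, the forecaster reasoned that the lone pairs of the two hydroxyl groups on C4 could push electron density toward C4 as O5 leaves. It therefore expected C4-O5 to lengthen ahead of C4-H4, with the hydrogen shift expected to come afterwards. The forecaster judged the products to be high in energy, so it expected a late transition state that would look like the fragmented system with the hydrogen partly transferred. The forecaster thought that a stretch of the carbon-oxygen bond followed by the hydrogen shift would make the path behave as two stages over one barrier. For the height, the forecaster argued that three bonds would be breaking with scant bond making in return at the saddle point, and that the methyl carbon should be a poor acceptor for the hydrogen.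

Two conventions are needed to follow the path. On the bonding measures, bond orders are Wiberg bond orders in the IAO basis and charges are IAO charges. On the energies, the level is B3LYP-D3(BJ)/def2-SVP in the gas phase and the energies are given in electronic energy, unless something else is named; a barrier is counted from the minimum at the reactant end of the path.

The place to look at the ring is the top of the profile, where H4 sits between C4 and C2 and both heavy-atom bonds to the departing carbon dioxide unit are stretched: at 58% of the stretch of the path in which the bonds change the electronic energy at B3LYP-D3(BJ)/def2-SVP in the gas phase is 84.7 kcal/mol above the minimum at the reactant end of the path, with C2-H4 at 1.48 Å (bond order 0.37), C4-H4 at 1.32 Å (0.52), C2-C10 at 2.20 Å (0.33), C4-O5 at 2.15 Å (0.18). Where does the transition state lie? The transition state lies at 58% of the stretch of the path in which the bonds change. Concerning its position, the blind forecast that the transition state would be late does not hold: judged by how far the bond changes have come, the transition state is central.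

What is the sequence of the bond changes? For the two bonds to the migrating hydrogen, along the path C4-H4 and C2-H4 change together. Their relation to the ester linkage is the next matter: the blind forecast that C4-O5 would change before C4-H4 along the path holds: along the path C4-O5 changes before C4-H4. The forecast that the path would run in two stages does not hold: the path runs in one stage.

Beyond the saddle point, what remains to inspect is the separation of the three fragments and the state of the new bond in methane. Close to the product end, at 99% of the stretch of the path in which the bonds change the electronic energy at B3LYP-D3(BJ)/def2-SVP in the gas phase is 47.2 kcal/mol above the minimum at the reactant end of the path, with C2-H4 at 1.09 Å (bond order 0.89), C4-H4 at 1.97 Å (0.07), C2-C10 at 2.72 Å (0.01), C4-O5 at 2.42 Å (0.04).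

The height of the climb remains. The calculation finds an 84.7 kcal/mol barrier in electronic energy above the minimum at the reactant end of the path at B3LYP-D3(BJ)/def2-SVP in the gas phase. A single-point evaluation on the same geometries yields an 89.8 kcal/mol barrier in electronic energy above the minimum at the reactant end of the path at ωB97M-V/def2-TZVP//B3LYP-D3(BJ)/def2-SVP in the gas phase. As to the height, the blind forecast of 62.0 kcal/mol for the barrier in electronic energy above the minimum at the reactant end of the path at B3LYP-D3(BJ)/def2-SVP in the gas phase was 22.7 kcal/mol too low.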